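`CO/[CH:5]=[CH:4]/[CH:7]=[CH2:1].C/[CH:3]=[CH:8]/[N+](=O)[O-]>>CO[C@H:5]1[CH:4]=[CH:7][CH2:1][C@H:8]([N+](=O)[O-])[C@H:3]1C`

`CO/[CH:5]=[CH:4]/[CH:7]=[CH2:1].C/[CH:3]=[CH:8]/C=O>>CO[C@@H:5]1[CH:4]=[CH:7][CH2:1][C@@H:8](C=O)[C@@H:3]1C`

Each of the two reactions drawn here, read from left to right, is a Diels-Alder reaction.

The diene stays the same in both reactions: a four-carbon chain running C1, C7, C4, C5, with a terminal methylene at C1 and a methoxy group on C5. The partner keeps its skeleton too: a carbon-carbon double bond between C3 and C8, with a methyl group on C3. Two new bonds form in each reaction, C1-C8 and C5-C3, and none is drawn as breaking. Within the old double bonds, C1-C7 drops to a single bond, C4-C5 drops to a single bond and C8-C3 drops to a single bond, while C7-C4 rises to a double bond.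

Now the one difference, the group on C8. The nitro member has a nitro group there, attached through its nitrogen, with a formal plus charge on nitrogen and a formal minus charge on one oxygen. The formyl member has a formyl group there, attached through its carbonyl carbon. Either group sits directly on a reacting atom, the end of the new C1-C8 bond. Each product is a cyclohexene, its six-membered carbon ring running C1, C7, C4, C5, C3, C8, with stereocentres drawn at C5, C3 and C8.

The geometries come from the gas phase for both media; the barriers are told in electronic energy, all of them at B3LYP-D3(BJ)/def2-SVP; for either member a barrier is the height above the separated molecules; a gap is called only where it is larger than 1.0 kcal/mol.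

In the gas phase the calculation gives 11.0 kcal/mol for the nitro member and 13.6 kcal/mol for the formyl member; the nitro member's is the lower by 2.6 kcal/mol.

In a conductor-like polarizable continuum model of acetonitrile one finds a barrier of 12.9 kcal/mol for the nitro member and of 16.2 kcal/mol for the formyl member; between the two lies a gap of 3.3 kcal/mol, the nitro member being the lower.

Between the gas phase and the conductor-like model of acetonitrile the two barriers move by +1.9 kcal/mol (the nitro member) and +2.6 kcal/mol (the formyl member); taken as the formyl member's barrier less the nitro member's, the gap is +2.6 kcal/mol in the gas phase and +3.3 kcal/mol in the conductor-like model of acetonitrile, a move of 0.7 kcal/mol.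

For the 3,459 pairs counted in this class, which 3,704 reactions make up, barriers move by 0.8 kcal/mol in the median, gaps by 0.4 kcal/mol, each taken without its sign; in eight of ten pairs the gap moves by 1.0 kcal/mol at most; the order that is called in the gas phase, in 2,014 pairs, stands in the conductor-like model of acetonitrile in 1,714, is turned round in 3 and is too close to call in 297; this pair is among those counted.

With a further pair of the class in view, carry the gap over from the gas phase to the conductor-like model of acetonitrile unchanged and allow 1.0 kcal/mol, which covers eight cases of ten; against a gap's 0.4 kcal/mol, a barrier's own median move is 0.8 kcal/mol: twice as much or more; these numbers are on the change of medium alone, not on how true the continuum model is.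

With 0.7 kcal/mol, the move of this pair's gap lies within the 1.0 kcal/mol that eight of ten keep; the nitro member has the lower barrier in the gas phase and in the conductor-like model of acetonitrile alike: the order holds.

How often such an estimate holds was counted on some computed cases of the class; for further cases it may hold less often.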